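`CO[C:3]([O:4][CH2:7][C:9](c1ccco1)=[CH2:5])=[S:6]`

The groups beside the reacting atoms can be read off the drawing: a methoxy group sits on C3, and a furan ring sits on C9, joined through the ring carbon next to the furan oxygen. The reaction as drawn is `CO[C:3]([O:4][CH2:7][C:9](c1ccco1)=[CH2:5])=[S:6]>>CO[C:3](=[O:4])[S:6][CH2:5][C:9](c1ccco1)=[CH2:7]`. The step drawn here, read from left to right, is a concerted [3,3] rearrangement of an O-allylic thiono compound to the S-allylic thiolo compound.

How are the reacting atoms linked in the reactant, `[CH2:5]=[C:9]([CH2:7][O:4][C:3](=[S:6])OC)c1ccco1`? C3 carries a double bond to S6 and a single bond to O4. O4 is joined to the methylene carbon C7, C7 is joined to C9, and C9 carries a double bond to the methylene end C5.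

What is new in the product, `[CH2:7]=[C:9]([CH2:5][S:6][C:3](=[O:4])OC)c1ccco1`? S6-C5 forms and O4-C7 breaks, which places the sulfur S6 on the carbon C5. C3-O4 rises to a double bond and S6-C3 drops to a single bond: C3 now bears a carbonyl oxygen. C7-C9 rises to a double bond and C9-C5 drops to a single bond: C7 is now the methylene end on C9.

Electronic energies in the gas phase, barriers from the reactant at its lowest located minimum; both levels on geometries from B3LYP-D3(BJ)/def2-SVP.

At B3LYP/def2-SVP this step's barrier is 28.3 kcal/mol, at B3LYP-D3(BJ)/def2-SVP 25.3 kcal/mol: a move by -3.0 kcal/mol. Its class, 201 steps computed alike, has a median of -2.2 kcal/mol for that change, with eight of ten from -3.5 kcal/mol to -1.0 kcal/mol: this step lies inside that span. What carries over to a next step computed alike is the barrier at B3LYP/def2-SVP plus the class's median, with an allowance of 1.3 kcal/mol, as an estimate of the barrier at B3LYP-D3(BJ)/def2-SVP: of the steps counted, eight of ten or more bear that out. This step's own barriers, 28.3 kcal/mol at B3LYP/def2-SVP and 25.3 kcal/mol at B3LYP-D3(BJ)/def2-SVP, differ by 3.0 kcal/mol; the class's median added gives a sum of 26.1 kcal/mol, 0.8 kcal/mol away: within the allowance. The 201 steps counted do not include this step.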